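`O=[c:4]1[o:9][n:5][c:7](-[c:8]2ccc(C(F)F)cc2)[o:1]1>>O=[C:4]=[O:9].FC(F)c1cc[c:8]([N:5]=[C:7]=[O:1])cc1`

`CCOc1cc[c:8](-[c:7]2[n:5][o:9][c:4](=O)[o:1]2)cc1>>CCOc1cc[c:8]([N:5]=[C:7]=[O:1])cc1.O=[C:4]=[O:9]`

The two reactions drawn here belong to one class: read from left to right, each is a loss of carbon dioxide from a dioxazolone to an isocyanate (the Lossen type).

What stays the same in the difluoromethyl member and the ethoxy member is the reacting core: each reactant is a dioxazolone, a five-membered ring with an exocyclic carbonyl oxygen, and it carries a para-substituted benzene ring. The ring atoms in sequence are C4, O9, N5, C7 and O1, with O1 bonded back to C4. C4 bears the carbonyl oxygen, and C7 bears the benzene ring through its carbon C8. The bond changes are shared by the two reactions. C8-N5 forms, while C8-C7, N5-O9 and C4-O1 break. C7-O1 rises to a double bond, and O9-C4 rises to a double bond. One product is carbon dioxide, made up of C4, O9 and the carbonyl oxygen. The other is an aryl isocyanate, in which N5 bears the benzene ring and C7 stands between N5 and O1.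

The one group that is changed is the substituent on the benzene ring: a difluoromethyl group in the difluoromethyl member, an ethoxy group in the ethoxy member. It stands para to C8, on a ring carbon three ring bonds from C8. That places it further off, neither on an atom that gains or loses a bond nor next to one.

All barriers here are electronic energies in the gas phase; a barrier means, for both members, the height above the reactant at its lowest located minimum; one set of geometries, from B3LYP-D3(BJ)/def2-SVP, serves both levels; gaps of 1.0 kcal/mol or less are left uncalled.

The barriers at B3LYP-D3(BJ)/def2-SVP are 42.4 kcal/mol for the difluoromethyl member and 41.3 kcal/mol for the ethoxy member; between the two lies a gap of 1.1 kcal/mol, the ethoxy member being the lower.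

The difluoromethyl member comes to a barrier of 38.1 kcal/mol at B3LYP-D3(BJ)/def2-TZVP, the ethoxy member to one of 36.8 kcal/mol, a gap of 1.3 kcal/mol with the ethoxy member as the lower.

The difluoromethyl member's barrier moves by -4.3 kcal/mol from B3LYP-D3(BJ)/def2-SVP to B3LYP-D3(BJ)/def2-TZVP, the ethoxy member's by -4.5 kcal/mol; the gap between the two, counted as the ethoxy member's barrier less the difluoromethyl member's, changes from -1.1 kcal/mol to -1.3 kcal/mol, by 0.2 kcal/mol.

Among 269 counted pairs that 190 reactions of the class form, the same change of level moves a barrier by 4.1 kcal/mol in the median and a pair's gap by 0.1 kcal/mol, sizes without sign; eight of ten gaps move by 0.3 kcal/mol or less; of the 63 pairs whose gap is called at B3LYP-D3(BJ)/def2-SVP, the order is kept at B3LYP-D3(BJ)/def2-TZVP by 49, turned round by none and too close to call for 14; this pair is one of those counted.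

For a further pair of this class, carry the gap over from B3LYP-D3(BJ)/def2-SVP to B3LYP-D3(BJ)/def2-TZVP unchanged and allow 0.3 kcal/mol, which covers eight cases of ten; a barrier by itself moves by 4.1 kcal/mol in the median, at least twice as far as a gap (0.1 kcal/mol); these numbers are on the change of level alone, not on how true either level is.

Worked on this pair: a move of 0.2 kcal/mol, within the 0.3 kcal/mol that eight of ten keep; the ethoxy member has the lower barrier at B3LYP-D3(BJ)/def2-SVP and at B3LYP-D3(BJ)/def2-TZVP alike: the order holds.

How often such an estimate holds was counted on some computed cases of the class; for further cases it may hold less often.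

The barriers are better taken from ωB97M-V/def2-TZVP, which on the same geometries gives 45.1 kcal/mol for the difluoromethyl member and 44.7 kcal/mol for the ethoxy member.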